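How high is the barrier of the step `COC(=O)C1=C(C(F)(F)F)[C@H:8]2[N:4]=[N:3][C@:2]1(C)[N:7]=[N:6]2>>COC(=O)c1c(C(F)(F)F)[cH:8][n:4][n:3][c:2]1C.[N:6]#[N:7]`, and where does that barrier stand among the steps of its class?

The bonds to be made are multiple bonds between atoms already joined, and the two to be broken are C2-N7 and N6-C8. The step drawn here, read from left to right, is a retro-Diels-Alder loss of dinitrogen from the bicyclic adduct of an azine and an alkyne.

The reactant is a bicycle with two bridgehead carbons, C2 and C8, joined by three bridges of two atoms each: N3 and N4 with a double bond between them, N7 and N6 with a double bond between them, and a pair of carbons with a double bond between them. Each of the three rings of the bicycle has six members as drawn. C2 bears a methyl group and C8 a hydrogen. The alkene carbon bonded to C2 bears the methyl ester group, and the alkene carbon bonded to C8 bears the trifluoromethyl group.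

Loss of C2-N7 and N6-C8 frees N7 and N6 as dinitrogen, in which N7-N6 rises to a triple bond. What remains is a pyridazine ring running through C2, N3, N4, C8 and the two carbons that bear the ester and trifluoromethyl groups. In this new ring, C2-N3 and C8-N4 gain double-bond character, and N4-N3 is now a ring bond between two adjacent nitrogens that carry no substituent.

Electronic energies in the gas phase, barriers from the reactant at its lowest located minimum; both levels on geometries from B3LYP-D3(BJ)/def2-SVP. Between B3LYP-D3(BJ)/def2-SVP and ωB97M-V/def2-TZVP this step's barrier moves by +0.8 kcal/mol: from 1.0 kcal/mol to 1.8 kcal/mol. In its class the 54 steps computed alike have a median move of +0.9 kcal/mol; eight of ten of those steps lie between +0.7 kcal/mol and +1.1 kcal/mol: this step lies inside that span. On a next step computed alike the B3LYP-D3(BJ)/def2-SVP barrier and the class's median together estimate the barrier that ωB97M-V/def2-TZVP would give, allowance 0.2 kcal/mol: in the class itself that held for eight of ten or more of the steps. With no median added, this step's two barriers, 1.0 kcal/mol and 1.8 kcal/mol, are 0.8 kcal/mol apart; counting the median in, the sum is 1.9 kcal/mol, the distance 0.1 kcal/mol: within the allowance. This step is one of the 54 steps counted.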